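The forecaster thought at once of two hydrogens leaving as one molecule. I write the reaction down as `C#CCC[NH:3][CH:1]=O>>[H][H].C#CCC[N:3]=[C:1]=O` and keep the labels in view.

What can I read off the drawing myself? H1 is bonded to C1. H3 is bonded to N3. C1 and N3 are bonded to each other. So the four reacting atoms close a ring of four. C1-H1 breaks. N3-H3 breaks. H1-H3 forms. C1-N3 rises to a double bond. That is the whole list.

Now the forecast, step by step. The forecaster reasoned that the butynyl chain would be a spectator. It thought that the alkyne could give the reacting centre nothing. The forecaster held that four-centre eliminations of this kind should be costly. It reasoned that both old bonds would be stretched while the two hydrogens approach in a small ring with poor overlap. It thought that the stabilisation of the amide would be given up ahead of any return from the cumulated product. On the barrier it therefore expected a value typical of such eliminations. On position, the forecaster argued that the saddle point should lie on the product side. It reasoned that the hydrogen-hydrogen bond would have to be nearly made for the electrons to reorganise. For H1-H3 it expected the length of a slightly stretched dihydrogen. For N3-H3 it expected a stretch well past a normal bond of that kind.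

I leave the reasoning there. Next, the pictures from the calculation.

Geometry comes before anything else. In the reactant the calculation gives C1-H1 measuring 1.11 Å in the reactant as the data set optimised it and N3-H3 measuring 1.02 Å. The saddle point shows H1-H3 at 1.00 Å and C1-H1 at 1.53 Å and N3-H3 at 1.39 Å at the transition state. On the far side the calculation gives H1-H3 measuring 0.75 Å in the products as the data set optimised them together. The vibrational analysis gives a single imaginary frequency of 1907i cm-1.

How far has each bond come? I need a convention here: by bond order is meant the Wiberg bond order in the IAO basis, by charge the IAO charge, at B3LYP-D3(BJ)/def2-SVP on the data set's geometries. The calculation gives an H1-H3 bond order of 0.36 at the transition state and a C1-N3 bond order of 1.54. On the two old bonds: the bond order of C1-H1 at the transition state, 0.36, and that of N3-H3, 0.34, are about the same. On shares of change: H1-H3 has made 37% of its change in bond order at the transition state, and C1-H1 has made 60% of its change in bond order, and N3-H3 has made 62% of its change in bond order. On the average: the three forming and breaking bonds have made 53% of their change in bond order on average. The calculation also gives a synchronicity of 0.85 at the transition state.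

What about the charge on the formyl hydrogen? The calculation gives a charge of 0.09 e on H1 in the reactant as the data set optimised it. Beside it stands a charge of -0.10 e on H1 at the transition state.

Now energies. A convention again: unless something else is named, an energy here is an electronic energy with zero-point energy at B97-D3/def2-mSVP in the gas phase, and a barrier is counted from the reactant as the data set optimised it. The energies at B97-D3/def2-mSVP are those of the data set of Grambow, Pattanaik and Green; the set checked that the motion of the imaginary mode fits the bonds that change and reports no path followed down from the saddle point; bond orders, charges and any energy named at B3LYP-D3(BJ)/def2-SVP are ours, on the data set's geometries. The calculation gives a barrier of 72.5 kcal/mol in electronic energy with zero-point energy at B97-D3/def2-mSVP in the gas phase (above the reactant as the data set optimised it). Between the two sides the calculation gives a reaction energy of 11.2 kcal/mol in electronic energy with zero-point energy at B97-D3/def2-mSVP in the gas phase (between the two sides as the data set optimised them). For the way back the calculation gives a reverse barrier of 61.3 kcal/mol in electronic energy with zero-point energy at B97-D3/def2-mSVP in the gas phase (above the products as the data set optimised them together, as one complex).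

The verdicts, one at a time. On the height: the blind forecast of 78.0 kcal/mol for the barrier in electronic energy with zero-point energy at B97-D3/def2-mSVP in the gas phase (above the reactant as the data set optimised it) came out 5.5 kcal/mol too high. On the position of the saddle point: the blind forecast that the transition state would be late does not hold: the transition state is central. On the new bond: the blind forecast of 1.02 Å for H1-H3 at the transition state came out 0.02 Å too long, which counts as a hit. On the bond from nitrogen to hydrogen: the forecast of 1.38 Å for N3-H3 came out 0.01 Å too short, which counts as a hit.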